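`C/[C:9](=[N:7]\O)[CH:5](C)[C:4]#N`

Straight off the drawing, the hydroxyl group sits on N7, a methyl group sits on C9, and the neighbouring C5 carries a hydrogen, a methyl group and the cyano group through its carbon C4. The step as drawn is `C/[C:9](=[N:7]\O)[CH:5](C)[C:4]#N>>C/[C:9]([N:7](O)[C:4]#N)=[CH:5]/C`. In this step, as in every member of its class, a carbon-nitrogen bond forms, a carbon-carbon bond breaks, a carbon-carbon single bond becomes a double bond and a carbon-nitrogen double bond becomes a single bond; the members are steps that start from one molecule, all from a public data set and recomputed here. For the class it counts which bonds change and which of them share an atom, nothing else in the molecule; no member has more than 10 non-hydrogen atoms. The reactant is an open chain: C9 stands between C5 and N7, single-bonded to C5 and double-bonded to N7, and N7 has the hydroxyl oxygen as its other partner. C4 is the atom that changes partner: C5-C4 breaks and N7-C4 forms, so the cyano group ends up on the nitrogen that carries the hydroxyl group. In the same step C5-C9 rises to a double bond and C9-N7 drops to a single bond. At the saddle point C4, C5, C9 and N7 form a ring of four atoms. What is new in the product sits at two atoms: N7 now bears three single bonds, to C9, to the hydroxyl oxygen and to C4, and C5 now bears its hydrogen, its methyl group and a double bond to C9. The two barriers are taken from the minimum at the reactant end of the path; one level serves throughout, B3LYP-D3(BJ)/def2-SVP in the gas phase, for geometries and harmonic frequencies too; in this class one molecule passes through the saddle point. To the electronic barrier is added the change in zero-point energy, the energy that a molecule's vibrations keep even at absolute zero. This step's barrier goes from 69.9 kcal/mol in electronic energy to 67.9 kcal/mol with zero-point energy: by -2.0 kcal/mol. 281 of this class's steps give a median correction of -2.1 kcal/mol; their middle four fifths span -3.2 kcal/mol to -1.4 kcal/mol; the step told here lies inside that range. For a further step of the class: its electronic barrier less 2.1 kcal/mol, margin 1.1 kcal/mol: enough in at least four of five counted steps. On this step the rule predicts 67.8 kcal/mol, the calculation finds 67.9 kcal/mol, 0.1 kcal/mol away, inside the margin.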